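Which bonds change in the step `O=c1o[cH:7][cH:8][cH:2][cH:5]1.C[C:1](C)=[CH:6]C#N>>C[C:1]1(C)[C@H:7]2OC(=O)[C@H:5]([CH:2]=[CH:8]2)[C@@H:6]1C#N`, and what barrier does the calculation give for it at its saddle point?

C5-C6 forms and C7-C1 forms: these are the two new bonds, and no bond breaks outright. The other changes lie in the double bonds of the two molecules. C5-C2 drops to a single bond, C8-C7 drops to a single bond, and C6-C1 drops to a single bond. C2-C8 rises to a double bond.

The ring molecule, `O=c1[cH:5][cH:2][cH:8][cH:7]o1`, is a six-membered cyclic ester whose ring atoms are the carbonyl carbon, the ring oxygen, C7, C8, C2 and C5. Its four carbons C5, C2, C8 and C7 make up the diene, with double bonds at C5-C2 and C8-C7 and a single bond at C2-C8. At the ends of the diene, C5 is bonded to the carbonyl carbon and C7 to the ring oxygen. The other molecule, `C[C:1](C)=[CH:6]C#N`, has its reacting double bond at C6-C1. C1 carries two methyl groups, while C6 carries the cyano group and one hydrogen.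

The labels fix the pairing. C5, next to the carbonyl carbon, bonds to the cyano-bearing C6, and C7, next to the ring oxygen, bonds to the dimethyl-substituted C1. Each of C5, C7, C1 and C6 has three neighbours in the starting molecules and four in the product, whereas C2 and C8 keep three. The product, `C[C:1]1(C)[C@@H:7]2[CH:8]=[CH:2][C@@H:5](C(=O)O2)[C@@H:6]1C#N`, is a bridged bicycle with C5 and C7 as bridgeheads, linked by three two-atom bridges: the ester unit, the pair C2 and C8 with the remaining double bond, and the pair C6 and C1. As drawn, C5, C6 and C7 are stereocentres.

Each number in a solvent rests on single points at the gas-phase geometries, in electronic energy at B3LYP-D3(BJ)/def2-SVP, and is set against the gas phase; the barrier is counted from the complex of the two partners; up to 0.5 kcal/mol counts as about the same.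

The calculation gives a barrier of 30.6 kcal/mol in the gas phase.

For acetonitrile, the conductor-like model lowers the barrier by 2.6 kcal/mol; SMD lowers it by 2.7 kcal/mol.

For toluene, the conductor-like model lowers the barrier by 1.4 kcal/mol; SMD lowers it by 1.0 kcal/mol.

Of the two solvents in the conductor-like model, acetonitrile gives the lower barrier, by 1.2 kcal/mol.

By charge is meant the IAO charge.

The labelled atoms are, as drawn, the ring carbons C5, C2, C8 and C7 and the open-chain carbons C6 and C1, where C5-C6 and C7-C1 form, C2-C8 rises to a double bond, and C5-C2, C8-C7 and C6-C1 each drop to a single bond.

The labelled atoms bear 0.23 e less charge, whatever its sign, at the transition state than at the reactant end of the path.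

Of every 100 steps computed alike whose labelled atoms bear over 0.10 e less charge, signs aside, at the transition state, acetonitrile in the conductor-like model lowers the barrier in 31, leaves it about the same in 36 and raises it in 33: this step is one of the 31 with the lower barrier; in SMD acetonitrile lowers this step's barrier.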